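`CC(C)(C)[N:4]=[N+:2]=[N-:6].N#CC[CH:9]=[CH2:7]`

Five atoms make up the ring in which the bonds change, and each one deserves checking: N4, N2 and N6 on one partner, C9 and C7 on the other. The drawing comes first: `CC(C)(C)[N:4]=[N+:2]=[N-:6].N#CC[CH:9]=[CH2:7]>>CC(C)(C)[N:4]1[N:2]=[N:6][C@@H:9](CC#N)[CH2:7]1`.

The step drawn here, read from left to right, is a 1,3-dipolar cycloaddition of an azide to an alkene.

Read the drawing atom by atom. N4 carries the tert-butyl group and is one end of the chain of three nitrogens, with N2 in the middle and N6 at the other end. C9 carries the cyanomethyl arm, and C7 is the methylene end of the double bond. Two bonds form, N4-C7 and N6-C9, and so the ring closes. N4-N2 drops to a single bond. C7-C9 drops to a single bond. In the drawn product, N2 and N6 are joined by a double bond, the tert-butyl group remains on N4 and the cyanomethyl arm remains on C9. All of this comes from the drawing alone, and anything beyond it has to come from the calculation, whose terms must be stated.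

Unless something else is named, an energy here is an electronic energy at B3LYP-D3(BJ)/def2-SVP in the gas phase and a barrier is counted from the complex of the two partners. For the bonds, the charges are IAO charges and the bond orders are of Wiberg's kind, in the IAO basis.

Start with the two pairs of atoms that the drawing says must meet. How far apart do N4 and C7 stand on the climb, and N6 and C9? 25% of the way along the stretch of the path in which the bonds change, the electronic energy at B3LYP-D3(BJ)/def2-SVP in the gas phase lies 14.2 kcal/mol above the complex of the two partners; N4-C7 measures 2.33 Å (bond order 0.15), N6-C9 measures 2.40 Å (0.14).

C7 and C9 need watching all the way to the summit of the climb. Where exactly is that summit? The transition state lies at 48% of the stretch of the path in which the bonds change. And how high does it stand? The calculation finds a barrier of 18.6 kcal/mol in electronic energy above the complex of the two partners at B3LYP-D3(BJ)/def2-SVP in the gas phase. Beside it stands a barrier of 22.6 kcal/mol in electronic energy above the complex of the two partners at ωB97M-V/def2-TZVP//B3LYP-D3(BJ)/def2-SVP in the gas phase.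

A sceptic now turns to the two new bonds at that summit. Has one of them come further than the other there? At the transition state, N6-C9 and N4-C7 are about equally far along. What about the whole path: do N4-C7 and N6-C9 change together or one after the other? Along the path N6-C9 and N4-C7 change together. By what share of the stretch has N4-C7 come to the middle of its change? N4-C7 has made half of its change by 57% of the stretch of the path in which the bonds change. And N6-C9? N6-C9 has made half of its change by 56% of that stretch. How far have all the bond changes come at the transition state? Judged by how far the bond changes have come at the transition state, 37% on average (under 40% early, over 60% late), the transition state is early; the per cent of the stretch says where it lies on the way, which is another measure.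

Past the summit, the same two pairs of atoms are the test. How close have N4 and C7 come, and N6 and C9? 98% of the way along the stretch of the path in which the bonds change, the electronic energy at B3LYP-D3(BJ)/def2-SVP in the gas phase lies 11.7 kcal/mol below the complex of the two partners; N4-C7 measures 1.61 Å (bond order 0.90), N6-C9 measures 1.57 Å (0.93). The path goes on beyond the point at 98% of that stretch: the energy there is still 9.1 kcal/mol above the minimum at the product end of the path. The full path comes out with a -20.8 kcal/mol reaction energy in electronic energy between the minima at the two ends of the path at B3LYP-D3(BJ)/def2-SVP in the gas phase.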